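`CCC(=O)[C@:5]1(C)[CH:2]=[CH:8][CH2:7][S:9]1(=O)=O`

I start with what is drawn. Each reactant is a five-membered ring with one sulfur in it, and that sulfur carries two oxygens. C5 is bonded to S9, to C2, to a methyl and to one further group. C7 is a methylene end bonded to S9 and C8. C2 and C8 share the ring's double bond. In one member the further group is propanoyl, with its carbonyl carbon bonded to C5: `CCC(=O)[C@:5]1(C)[CH:2]=[CH:8][CH2:7][S:9]1(=O)=O`. In the other it is 4-methoxyphenyl, a benzene ring bonded to C5 with a methoxy group para to that bond: `COc1ccc([C@]2(C)C=CCS2(=O)=O)cc1`. The rest of the two molecules is identical.

Now the reaction. C5-S9 breaks. C7-S9 breaks. C5-C2 rises to a double bond, C8-C7 rises to a double bond, and C2-C8 drops to a single bond. Sulfur dioxide leaves and a diene stays. The varied group sits on C5 itself, an atom that loses a bond.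

What would that group do? The forecaster reasoned that the two bonds would break unevenly. The forecaster pictured C5 carrying electron deficiency or radical character as the sulfur left. It thought the 4-methoxyphenyl ring would delocalize that character, with the methoxy group pushing electron density into the ring. It judged that a carbonyl on C5 would pull electron density away from that carbon. It concluded that the 4-methoxyphenyl member would reach its transition state more easily. The forecaster guessed a size for that gap as well.

The level is ωB97M-V/def2-TZVP//B3LYP-D3(BJ)/def2-SVP in the gas phase and the energies are given in electronic energy, unless something else is named; a barrier is counted from the reactant at its lowest located minimum. The blind forecast that the 4-methoxyphenyl member would have the lower barrier holds: the barrier in electronic energy above the reactant at its lowest located minimum at ωB97M-V/def2-TZVP//B3LYP-D3(BJ)/def2-SVP in the gas phase for the propanoyl member, 33.7 kcal/mol, is higher than that for the 4-methoxyphenyl member, 31.8 kcal/mol. Now the size of the gap. The blind forecast of 3.0 kcal/mol for the gap by which the 4-methoxyphenyl member would lie below the other, both barriers taken in electronic energy above the reactant at its lowest located minimum at ωB97M-V/def2-TZVP//B3LYP-D3(BJ)/def2-SVP in the gas phase, came out 1.1 kcal/mol too large, which counts as a hit. From one member to the other, the barrier in electronic energy above the reactant at its lowest located minimum at ωB97M-V/def2-TZVP//B3LYP-D3(BJ)/def2-SVP in the gas phase of the propanoyl member lies 1.9 kcal/mol above that of the 4-methoxyphenyl member.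

I go to the saddle points. The group sits on C5. The bond to ask about next is C5-S9. C5-S9 at the transition state of the propanoyl member, 2.44 Å, is shorter than that bond at the transition state of the 4-methoxyphenyl member, 2.49 Å. Then C7-S9. C7-S9 at the transition state of the 4-methoxyphenyl member, 2.25 Å, and that bond at the transition state of the propanoyl member, 2.26 Å, are about the same. I stay inside each member now and set its two bonds against each other. C7-S9 at the transition state of the 4-methoxyphenyl member, 2.25 Å, is shorter than C5-S9, 2.49 Å. C7-S9 at the transition state of the propanoyl member, 2.26 Å, is shorter than C5-S9, 2.44 Å.

Charges come next, on the atoms that lose the bonds. Charges are IAO charges and bond orders are Wiberg bond orders in the IAO basis, at B3LYP-D3(BJ)/def2-SVP. The charge on C5 at the transition state of the 4-methoxyphenyl member, 0.02 e, is more positive than that at the transition state of the propanoyl member, -0.05 e. I turn to the sulfur. The charge on S9 at the transition state of the propanoyl member, 1.50 e, is more positive than that at the transition state of the 4-methoxyphenyl member, 1.47 e. As for the position along the path, the transition state is central in both members.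

Where does the step end? The reaction energy in electronic energy between the separate, relaxed molecules of the two sides at ωB97M-V/def2-TZVP//B3LYP-D3(BJ)/def2-SVP in the gas phase for the 4-methoxyphenyl member, 14.8 kcal/mol, and that for the propanoyl member, 13.8 kcal/mol, are about the same.

One last pair of barriers remains, at the level of the geometries. The barrier in electronic energy above the reactant at its lowest located minimum at B3LYP-D3(BJ)/def2-SVP in the gas phase for the propanoyl member, 19.3 kcal/mol, is higher than that for the 4-methoxyphenyl member, 17.2 kcal/mol.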